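In `O=C(C(F)(F)F)[C:7]#[N+:6][S-:2].CN(C)C(=O)[C:3]#[N:5]>>CN(C)C(=O)[c:3]1[s:2][n:6][c:7](C(=O)C(F)(F)F)[n:5]1`, the bonds to be made are C7-N5 and S2-C3, and the bonds that have to give up order are C7-N6 and N5-C3.

As drawn, from left to right, this step is a 1,3-dipolar cycloaddition of a nitrile sulfide to a nitrile.

How do the four bonds stand in the drawn structures? C7-N5 and S2-C3 are absent on the left of the arrow, and each of them joins one molecule to the other. No bond breaks outright. C7-N6 and N5-C3 are each drawn as triple bonds in the reactants; in the product both are bonds of the ring.

What does the first molecule bring? `O=C([C:7]#[N+:6][S-:2])C(F)(F)F` holds a chain of three atoms, with N6 in the middle, bonded to S2 and to C7. S2 stands at one end, carries a formal negative charge and has no other neighbour. N6 carries a formal positive charge. C7, at the other end, bears a carbonyl group that carries a trifluoromethyl group.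

What does the second molecule bring? `CN(C)C(=O)[C:3]#[N:5]` offers its cyano group, made up of C3 and N5. C3 bears the carbonyl carbon of the dimethylamide group, and N5 is a terminal atom with no substituent.

Which ends meet? S2 pairs with C3, and C7 pairs with N5. The drawn product has no bond between S2 and N5, and none between C7 and C3.

What is new in `CN(C)C(=O)[c:3]1[n:5][c:7](C(=O)C(F)(F)F)[n:6][s:2]1`? A five-membered ring of S2, N6, C7, N5 and C3 is new, and the formal charges on S2 and N6 are gone. C3 now bears the dimethylamide carbonyl group as its one substituent outside the ring, and C7 bears the carbonyl group with its trifluoromethyl group.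

Both barriers are electronic energies in the gas phase, counted from the separated molecules, on geometries from B3LYP-D3(BJ)/def2-SVP.

From B3LYP/def2-SVP to B3LYP-D3(BJ)/def2-SVP this step's barrier goes from 9.9 kcal/mol to 3.2 kcal/mol: by -6.7 kcal/mol.

Eight of ten of the 32 steps of its class computed alike show a move between -6.9 kcal/mol and -5.7 kcal/mol, with a median of -6.5 kcal/mol: this step lies inside that span.

In eight of ten or more of these steps the class's median, added to the barrier at B3LYP/def2-SVP, gave the barrier at B3LYP-D3(BJ)/def2-SVP to within 0.8 kcal/mol: on a next step of the class computed alike allow for that much.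

For this step the sum is 3.4 kcal/mol and the barrier at B3LYP-D3(BJ)/def2-SVP 3.2 kcal/mol: 0.2 kcal/mol apart, within the allowance; taken as it is, the barrier at B3LYP/def2-SVP misses that at B3LYP-D3(BJ)/def2-SVP by 6.7 kcal/mol; this step is itself among the 32 steps counted.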